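Start with the drawing: `COC(=O)C[CH2:7][C:3](=[O:9])[N-:4][N+:6](C)(C)C>>COC(=O)C[CH2:7][N:4]=[C:3]=[O:9].C[N:6](C)C`. C3 is an acyl carbon, bonded to O9, to the chain methylene C7 and to N4. N4 carries a formal negative charge and is bonded to N6, which bears three methyl groups and a formal positive charge. Next to C7 stands a second methylene, and that one carries the methyl ester group, which is a spectator in the bond list. The step drawn here, read from left to right, is a Curtius-type rearrangement of an N-acyl aminimide, the carbon group passing from the acyl carbon to nitrogen as the tertiary amine leaves. Reading off the two sides, C7-N4 forms, while C7-C3 and N4-N6 break. C3-N4 rises to a double bond in the same step, giving `COC(=O)CCN=C=O` next to the free amine `CN(C)C`.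

Open questions for later me: how long are these three bonds at the saddle point, how far has each come, and does the loss of N4-N6 run ahead of the new C7-N4 bond?

Lengths to begin with. For comparison, the two breaking bonds show a C7-C3 distance of 1.53 Å at the reactant end of the path and an N4-N6 distance of 1.46 Å. The optimised saddle point has lengths of 2.02 Å for C7-N4 and 1.81 Å for C7-C3 and 2.20 Å for N4-N6 at the transition state.

Now progress. By bond order is meant the Wiberg bond order in the IAO basis, by charge the IAO charge, at B3LYP-D3(BJ)/def2-SVP. C7-N4 has made 33% of its change in bond order at the transition state, and C7-C3 has made 50% of its change in bond order. For the remaining bond, N4-N6 has made 74% of its change in bond order. As for the sequence, along the path C7-N4 lags behind N4-N6. In the calculation, along the path the bonds change in one stage. On average the three forming and breaking bonds stand at 52% of their change in bond order at the transition state, and the transition state is central. Around C3, the structure there has a bond order of 1.75 for C3-N4 at the transition state and a bond order of 1.68 for C3-O9.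

Which way does charge go as N4-N6 opens? N6 has 0.17 e on N6 at the reactant end of the path and -0.12 e on N6 at the transition state. Its partner N4 has -0.47 e on N4 at the reactant end of the path and -0.32 e on N4 at the transition state.

Last, how high is the climb, and where does the step end? Here the level is ωB97M-V/def2-TZVP//B3LYP-D3(BJ)/def2-SVP in the gas phase, energies are told in free energy (low modes after Grimme, 1 M) and a barrier is measured from the minimum at the reactant end of the path, save where something else is named. The calculation gives a barrier that comes to 34.3 kcal/mol above the minimum at the reactant end of the path, in free energy (low modes after Grimme, 1 M) at ωB97M-V/def2-TZVP//B3LYP-D3(BJ)/def2-SVP in the gas phase. For the end of the step, it has a reaction energy that comes to -25.2 kcal/mol between the minima at the two ends of the path, in free energy (low modes after Grimme, 1 M) at ωB97M-V/def2-TZVP//B3LYP-D3(BJ)/def2-SVP in the gas phase.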